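In `COC[C:7]#[N+:2][CH2-:5].CN(C)C(=O)[C:8]#[N:9]>>COC[C:7]1=[N:2][CH2:5][N:9]=[C:8]1C(=O)N(C)C`, C7 carries a methoxymethyl group and is triply bonded to N2, which bears the formal positive charge. C5, attached to N2, is a bare methylene end with the formal negative charge. On the other molecule, C8 carries the dimethylamide group, and N9 is the end atom of the cyano group, with no substituent. The step drawn here, read from left to right, is a 1,3-dipolar cycloaddition of a nitrile ylide to a cyano group. Partner A is `[CH2-:5][N+:2]#[C:7]COC`, which bears N2, C5 and C7, and partner B is `CN(C)C(=O)[C:8]#[N:9]`, which bears C8 and N9. Two bonds form, C7-C8 and C5-N9, one at each end of partner A. The product holds a five-membered ring. C8-N9 and C7-N2 are drawn triple on the left and double on the right, while C5-N2 is drawn single on both sides. How long are the new contacts at the saddle point, how far have the bonds changed there, and which partner gives electrons? How high is the barrier, and where does the step end?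

The optimised transition state has C7-C8 at 2.20 Å and C5-N9 at 2.73 Å at the transition state. The path closes with a C7-C8 distance of 1.50 Å at the product end of the path and a C5-N9 distance of 1.45 Å. Bond orders are Wiberg bond orders in the IAO basis and charges are IAO charges, at B3LYP-D3(BJ)/def2-SVP. For the two new bonds, the structure at the saddle point shows a C7-C8 bond order of 0.27 at the transition state and a C5-N9 bond order of 0.13. Two of the bonds named above from the drawing carry a C8-N9 bond order of 2.60 and a C5-N2 bond order of 1.59. On average the two forming bonds stand at 20% of their change in bond order, and the transition state is early. Turning to the flow of electrons, partner A has given up 0.24 e of charge at the transition state, and partner B has taken up 0.24 e of charge at the transition state.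

What follows is free energy (low modes after Grimme, 1 M) at ωB97M-V/def2-TZVP on geometries from B3LYP-D3(BJ)/def2-SVP in the gas phase, with each barrier counted from the complex of the two partners, wherever nothing else is named. Between the frontier orbitals of the two partners, the gap from the HOMO of partner A to the LUMO of partner B at B3LYP-D3(BJ)/def2-SVP, 4.0 eV, is smaller than the gap from the HOMO of partner B to the LUMO of partner A at B3LYP-D3(BJ)/def2-SVP, 7.2 eV. What does it cost to bend each partner into shape? The electronic distortion energy of partner B at B3LYP-D3(BJ)/def2-SVP in the gas phase, 10.0 kcal/mol, is larger than that of partner A, 5.7 kcal/mol. Once bent, the two partners meet with an electronic interaction energy of -17.1 kcal/mol between the two distorted partners at the transition state at B3LYP-D3(BJ)/def2-SVP in the gas phase. For the step as a whole, the calculation gives a 12.2 kcal/mol barrier in free energy (low modes after Grimme, 1 M) above the complex of the two partners at ωB97M-V/def2-TZVP//B3LYP-D3(BJ)/def2-SVP in the gas phase. Beyond the saddle point the path runs on to the product, with a reaction energy of -50.8 kcal/mol in free energy (low modes after Grimme, 1 M) between the minima at the two ends of the path at ωB97M-V/def2-TZVP//B3LYP-D3(BJ)/def2-SVP in the gas phase.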